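`C1CCC(/[N:7]=[CH:8]/[CH:3]=[N+:1]=[N-:4])C1`

Which bonds have to be made and broken here? Keep your eye on N7, N4, C8 and C3 as you read the drawing: `C1CCC(/[N:7]=[CH:8]/[CH:3]=[N+:1]=[N-:4])C1>>C1CCC([n:7]2[n:4][n:1][cH:3][cH:8]2)C1`. As drawn, from left to right, this step is a ring closure of an alpha-diazoimine to a 1,2,3-triazole.

N7-N4 forms: that is the new bond, and it joins the two ends of an open chain of five atoms, N7, C8, C3, N1 and N4. Does any bond break outright? None does, as drawn. What happens at the imine? In the reactant N7 is double-bonded to C8, and N7-C8 drops to a single bond. C8-C3 is single in the reactant, and it rises to a double bond. What about the diazo end? C3 is double-bonded to N1, which carries a formal positive charge, and the terminal N4 carries a formal negative charge; C3-N1 drops to a single bond. The product has no formal charges. What else sits on these atoms? N7 bears the cyclopentyl group, C8 and C3 carry one hydrogen each, and N1 and N4 carry no substituent. The new ring of the product has five members, three nitrogens and two carbons.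

The zero of every barrier is the reactant at its lowest located minimum; the structures are the gas-phase ones throughout, and a solvent model is laid on them in single-point calculations; the barriers told here are electronic energies, all at B3LYP-D3(BJ)/def2-SVP. For this step the calculation gives a barrier of 7.7 kcal/mol in a conductor-like polarizable continuum model of acetonitrile and of 6.9 kcal/mol in the SMD (solvation model based on density) continuum model of acetonitrile: the change of model shifts the barrier by -0.8 kcal/mol. Taking the 92 counted steps of the class together, a median shift of -0.6 kcal/mol is found, and a span of -0.7 kcal/mol to -0.4 kcal/mol for eight of ten; this step, itself counted, lies below that span. Where a further step of this class comes in, the estimate of the barrier in the SMD model of acetonitrile is the value in the conductor-like model of acetonitrile less 0.6 kcal/mol, the margin being 0.2 kcal/mol, the farthest that the span runs from its median; the margin tells how well the one model's barrier can stand in for the other's, nothing on either model's accuracy. Carried out on this step, the rule gives 7.7 kcal/mol less 0.6 kcal/mol, that is 7.1 kcal/mol; the calculation in the SMD model of acetonitrile gives 6.9 kcal/mol; the two lie 0.2 kcal/mol apart, inside the margin; with nothing taken off the gap would be 0.8 kcal/mol; the margin goes by the span's longer side, so a step past the end that lies nearer the median may still be inside it.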